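`C[C:7](C)([C:4]#[CH:1])[O:6][S@@:3](=O)c1ccc(Br)cc1`

Notes to self: the ring that matters here is the ring of five reacting atoms at the saddle point, S3, O6, C7, C4 and C1, in the step `C[C:7](C)([C:4]#[CH:1])[O:6][S@@:3](=O)c1ccc(Br)cc1>>C[C:7](C)=[C:4]=[CH:1][S:3](=O)(c1ccc(Br)cc1)=[O:6]`.

As drawn, from left to right, this step is a [2,3] rearrangement of a propargyl sulfinate to an allenyl sulfone.

Reading the drawing: in the reactant O6 bridges S3 and C7. C7 carries two methyl groups and the alkyne, whose inner carbon is C4 and whose terminal carbon, with its one hydrogen, is C1. S3 also carries a second oxygen and the para-bromophenyl ring, and these stay attached throughout. C1-S3 forms and C7-O6 breaks. C4-C7 rises to a double bond, and so does O6-S3. C1-C4 is drawn triple on the left and double on the right. C4 ends up as the middle carbon of the allene, and O6 ends up as a sulfone oxygen on S3.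

The saddle point and the minima on both sides were optimised at B3LYP-D3(BJ)/def2-SVP in the gas phase. Every other level here is a single point on those structures. So the open questions are these. How far does the barrier differ from one level to the next? Which way does each level shift it? What happens to the reaction energy?

Convention for these notes: energies are given in electronic energy at B3LYP-D3(BJ)/def2-SVP in the gas phase and a barrier is counted from the reactant at its lowest located minimum, unless something else is named.

Shifts come ahead of the barriers themselves. The basis set alone changes in this comparison: set against B3LYP-D3(BJ)/def2-SVP, B3LYP-D3(BJ)/def2-TZVP//B3LYP-D3(BJ)/def2-SVP lowers the barrier, counted from the reactant at its lowest located minimum, by 6.4 kcal/mol; both barriers are in electronic energy in the gas phase. A second functional comes in next, at two basis sets: set against B3LYP-D3(BJ)/def2-SVP, M06-2X/6-31G(d)//B3LYP-D3(BJ)/def2-SVP raises the barrier, counted from the reactant at its lowest located minimum, by 5.8 kcal/mol; both barriers are in electronic energy in the gas phase. With the other of its two basis sets, set against B3LYP-D3(BJ)/def2-SVP, M06-2X/def2-TZVP//B3LYP-D3(BJ)/def2-SVP raises the barrier, counted from the reactant at its lowest located minimum, by 2.1 kcal/mol; both barriers are in electronic energy in the gas phase. A third functional remains: set against B3LYP-D3(BJ)/def2-SVP, ωB97X-D/def2-TZVP//B3LYP-D3(BJ)/def2-SVP moves the barrier, counted from the reactant at its lowest located minimum, by 0.7 kcal/mol: the two values count as about the same; both barriers are in electronic energy in the gas phase.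

Now the barriers themselves, in the same order, opening with the level of the geometry. In the calculation, keeping the structures of the saddle point and of the minima on both sides as B3LYP-D3(BJ)/def2-SVP gave them, the barrier in electronic energy above the reactant at its lowest located minimum in the gas phase is 30.0 kcal/mol at B3LYP-D3(BJ)/def2-SVP, 23.6 kcal/mol at B3LYP-D3(BJ)/def2-TZVP, 35.8 kcal/mol at M06-2X/6-31G(d), 32.1 kcal/mol at M06-2X/def2-TZVP and 29.3 kcal/mol at ωB97X-D/def2-TZVP.

Now the reaction energies, again in that order, for the same two minima. The level of the geometry gives a reaction energy that comes to -2.2 kcal/mol between the reactant and the product, each at its lowest located minimum, in electronic energy at B3LYP-D3(BJ)/def2-SVP in the gas phase. Next comes a reaction energy that comes to -17.7 kcal/mol between the reactant and the product, each at its lowest located minimum, in electronic energy at B3LYP-D3(BJ)/def2-TZVP//B3LYP-D3(BJ)/def2-SVP in the gas phase. The second functional gives a reaction energy that comes to -2.2 kcal/mol between the reactant and the product, each at its lowest located minimum, in electronic energy at M06-2X/6-31G(d)//B3LYP-D3(BJ)/def2-SVP in the gas phase. Its other basis set gives a reaction energy that comes to -11.0 kcal/mol between the reactant and the product, each at its lowest located minimum, in electronic energy at M06-2X/def2-TZVP//B3LYP-D3(BJ)/def2-SVP in the gas phase. The third functional gives a reaction energy that comes to -18.3 kcal/mol between the reactant and the product, each at its lowest located minimum, in electronic energy at ωB97X-D/def2-TZVP//B3LYP-D3(BJ)/def2-SVP in the gas phase.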